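We write the reaction across the top of the board, as drawn: `c12cnc(cc1cccc2)C(=O)NCC[CH2:8][NH2:3].O=C1[N:4]([O:7])C(=O)c2c1cccc2>>c12c(cnc(C(NCC[CH:8][NH2:3])=O)c2)cccc1.c1c2c(ccc1)C(=O)[N:4](C2=O)[OH:7]`. Let us read the left side slowly. The substrate is a chain of three carbons with a primary amino group at one terminus and an amide nitrogen at the other. The amide carbonyl is attached to a fused bicyclic ring that holds a ring nitrogen. C8 is the terminal carbon of that chain, and it carries N3, H8, a second hydrogen and the next chain carbon. The phthalimide oxyl is a five-membered imide ring fused to a benzene ring. Its nitrogen, N4, carries O7, and O7 bears the unpaired electron as drawn. On the right side the former H8 sits on O7, and C8 carries one hydrogen and the unpaired electron. So the C8-H8 bond breaks and the H8-O7 bond forms. As drawn, the step is a hydrogen atom transfer to the phthalimide N-oxyl radical.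

The forecaster was given the structures, the bonds that change, the method and what was asked, and no number. The forecaster reasoned that the electrophilic oxygen radical would be well matched to the electron-rich C8-H8 bond. The forecaster judged that the bond being broken would be only slightly stronger than the oxygen-hydrogen bond being formed. The forecaster inferred that the transition state would be nearly symmetric and slightly late. The forecaster argued that the oxygen-hydrogen distance should be somewhat shorter than the carbon-hydrogen distance, because an oxygen-hydrogen bond would be intrinsically shorter. The forecaster assumed a familiar range for the electronic barrier of hydrogen transfers of this type. The forecaster expected the partners to lose part of their attraction as they reorganise. The forecaster reasoned that lost zero-point energy in the stretching mode would bring the barrier down. The forecaster thought that the tighter transition state would add an entropy penalty. The forecaster concluded with one free energy barrier and one length for each of the two bonds.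

Now we turn to the calculation, and we fix the conventions once: energies are gas-phase free energy (low modes after Grimme, 1 atm and 298 K), measured from the partners' complex. The origin of the coordinates and energies is a neural network potential named OrbMol v2. The potential was built to copy ωB97M-V with def2-TZVPD. Every electronic energy carries a correction from a small network taught on similar steps at the potential's target DFT level.

On the carbon side we write down C8-H8 measuring 1.10 Å at the start of the path, next to C8-H8 measuring 1.25 Å in the transition structure. The forecast of 1.29 Å for C8-H8 is 0.04 Å longer than the calculated value. On the oxygen side the board gets H8-O7 measuring 1.00 Å in the path's last minimum, next to H8-O7 measuring 1.35 Å at the saddle point. The forecast of 1.22 Å for H8-O7 is 0.13 Å shorter than the calculated value. The guess that the oxygen-hydrogen distance would be shorter than the carbon-hydrogen distance at the saddle point did not hold.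

Beside these we write the bond at the amino group, with N3-C8 of length 1.46 Å at the path's start, N3-C8 measuring 1.40 Å at the transition state and N3-C8 measuring 1.39 Å at the product end of the path. For the nitrogen-oxygen bond of the imide partner we have N4-O7 of length 1.25 Å at the reactant end of the path, N4-O7 measuring 1.31 Å at the saddle point and N4-O7 measuring 1.36 Å at the path's end.

That leaves the energies. For the overall balance of the step we note a 3.0 kcal/mol reaction energy, between the minima at either end, where the products remain together as one complex. What remains is the height itself, and the calculation finds an 11.3 kcal/mol barrier. The blind guess of 12.0 kcal/mol for the barrier lies 0.7 kcal/mol over the calculated value. Only one starting arrangement and conformer of the partners was followed. The thermal terms come from the potential without the correction.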